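`FC(F)(F)[C:5]1=[CH:9][C@@H:8](C2CC2)[O:4]1`

Only O4-C8 has to break here, and no pair of atoms that were apart gets a new bond: `FC(F)(F)[C:5]1=[CH:9][C@@H:8](C2CC2)[O:4]1>>FC(F)(F)[C:5](/[CH:9]=[CH:8]/C1CC1)=[O:4]`. The step drawn here, read from left to right, is a four-electron ring opening of a 2H-oxete. The reactant is a four-membered ring of O4, C5, C9 and C8, with a double bond between C5 and C9. C5 carries the trifluoromethyl group and C9 a hydrogen. C8 carries a hydrogen and a cyclopropyl group, and it is the one stereocentre drawn in the reactant. In the product O4 is bonded to C5 alone: O4-C5 rises to a double bond. C9-C8 rises to a double bond as well, and C5-C9 drops to a single bond. The product is an enone, a trifluoromethyl ketone whose carbonyl carbon C5 is attached to the alkene carbon C9. The alkene is drawn trans, with C5 on C9 opposite the cyclopropyl group on C8, and C8 is no stereocentre in the product. The barriers told here are electronic energies, all at B3LYP-D3(BJ)/def2-SVP; every barrier is taken from the reactant at its lowest located minimum; a solvent model enters by single points alone, on the geometries optimised in the gas phase. For this step a barrier of 14.7 kcal/mol in a conductor-like polarizable continuum model of acetonitrile stands beside one of 14.8 kcal/mol in the SMD (solvation model based on density) continuum model of acetonitrile, and the shift is +0.1 kcal/mol. Across the 318 steps counted in this class, the shift of the barrier has +0.3 kcal/mol as its median and +0.1 kcal/mol to +0.5 kcal/mol as the span of eight in ten; this step, itself counted, lies at the lower edge of that span. If a further step of this class is in question, add 0.3 kcal/mol to the value in the conductor-like model of acetonitrile, and the result estimates that step's barrier in the SMD model of acetonitrile, the margin being 0.2 kcal/mol, the farthest that the span runs from its median; the margin is as wide as the shift scatters in the class and says nothing of a model's accuracy; more than half of the median shift is margin here (0.2 kcal/mol of 0.3 kcal/mol): the direction carries to a further step, the size much less so. This step's barrier by the rule is 14.7 kcal/mol plus 0.3 kcal/mol, which is 15.0 kcal/mol, beside 14.8 kcal/mol computed in the SMD model of acetonitrile, so that 0.2 kcal/mol lies between the two, inside the margin; had nothing been added, only 0.1 kcal/mol would lie between the two: this step is served better without the rule.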